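The question: how high is the barrier of the step `O=c1c(-c2nn[nH]n2)c[nH]c2c([S@@:5]([CH2:6][CH:8]=[CH2:9])=[O:7])cccc12>>c1[nH]c2c(cccc2c(c1-c1nn[nH]n1)=O)[S:5][O:7][CH2:9][CH:8]=[CH2:6]`, and how long are the two bonds that change most at its transition state?

The forecaster saw only the structures and the bonds that change, and it saw no number of the calculation. Read left to right, the step is a [2,3]-sigmatropic shift of an allyl sulfoxide. In the reactant S5 carries O7 and the allyl chain through C6, and C9-C8 is the double bond of that chain. In the product O7 links S5 to C9, and C8-C6 is the double bond. So C9-O7 forms and C6-S5 breaks, C8-C6 becomes a double bond, and C9-C8 and S5-O7 each drop to a single bond.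

The forecaster reasoned that a weak sulfur-carbon bond and delocalisation in the allyl fragment would keep the barrier down. It thought that the ring on sulfur would help slightly through conjugation. The forecaster expected the hydrogen on the ring nitrogen to bind O7 in the reactant. It argued that this contact would raise the barrier by a small amount. For the transition state, the forecaster expected C6-S5 to be stretched well beyond its normal length. It expected C9-O7 to remain long compared with the bond in the product.

Now the calculation. The source of both geometries and energies is the neural network potential OrbMol v2. The zero is the starting minimum, with gas-phase electronic energy, save where noted.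

The energies of the step come next. The two minima differ by a reaction energy of 2.1 kcal/mol between the two end minima. To reach the saddle point, the computation finds a barrier of 26.6 kcal/mol. The blind forecast of 22.0 kcal/mol for the barrier ended up 4.6 kcal/mol too low. A single initial conformer stands behind the barrier.

The geometry and the bonding at the saddle point answer the second part of the question. GFN2-xTB gave the bond orders, of Wiberg's kind. The three bonds of the drawn chain and sulfur unit appear there with an S5-O7 bond order of 1.55 at the saddle point, a C8-C6 bond order of 1.50 and a C9-C8 bond order of 1.45.

The breaking bond appears with a C6-S5 distance of 1.83 Å at the path's start and C6-S5 at 2.43 Å in the transition structure. The forecast of 2.35 Å for C6-S5 was 0.08 Å too short. Its bonding at the transition state comes to a C6-S5 bond order of 0.36.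

The forming bond shows a C9-O7 bond order of 0.33. Its two lengths in the optimised structures are C9-O7 at 1.44 Å at the end of the path and C9-O7 at 2.01 Å at the saddle. The forecast of 2.05 Å for C9-O7 lay 0.04 Å too long. The potential imitates ωB97M-V in def2-TZVPD. To agree with DFT on similar steps, the energy of the saddle point was lowered by three tenths of a kcal/mol.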